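Groups at the reacting atoms, straight from the drawing: `CCC(=O)c1ccc([C:2]#[N+:6][S-:5])cc1.Br[C:4]#[CH:7]>>CCC(=O)c1ccc(-[c:2]2[n:6][s:5][c:4](Br)[cH:7]2)cc1`.

The step drawn here, read from left to right, is a 1,3-dipolar cycloaddition of a nitrile sulfide to an alkyne.

On the nitrile sulfide, C2 carries a benzene ring and is otherwise bonded only to N6. That benzene ring is para-disubstituted: opposite the point of attachment sits a propanoyl group, a ketone carbonyl bearing an ethyl group, so the ketone stands on the ring and on no reacting atom. The reacting chain runs C2, N6, S5. C2 is triple-bonded to N6, N6 carries the formal plus charge, and S5 is the end atom, with the formal minus charge and no other substituent. On the alkyne, C4 bears bromine, C7 bears hydrogen, and C4 and C7 share a triple bond, so the two alkyne carbons carry different atoms.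

Two bonds form. C2-C7 forms, joining the aryl-bearing carbon to the hydrogen-bearing alkyne carbon. S5-C4 forms, joining the end sulfur to the bromine-bearing carbon. No bond breaks: C2-N6 and C7-C4 remain bonds between the same atoms, each drawn as a triple bond on the left and as a ring bond on the right.

What is new in the product is a five-membered ring of three carbons, one nitrogen and one sulfur, with nitrogen and sulfur adjacent, and the formal charges are gone. There C2 bears the aryl group, C4 bears bromine next to sulfur, and C7 bears its hydrogen between them.

Geometries from B3LYP-D3(BJ)/def2-SVP; on them electronic energies in the gas phase, barriers from the separated molecules.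

+1.9 kcal/mol: by so much this step's barrier moves from B3LYP-D3(BJ)/def2-SVP, 8.1 kcal/mol, to B3LYP-D3(BJ)/def2-TZVP, 10.0 kcal/mol.

That move has a median of +2.3 kcal/mol in its class (322 steps computed alike) and runs from +1.8 kcal/mol to +3.4 kcal/mol in eight of ten: this step lies inside that span.

For a next step of this class computed alike: add the class's median to the barrier at B3LYP-D3(BJ)/def2-SVP and allow for 1.1 kcal/mol: in eight of ten or more of these steps the sum lay that near the barrier at B3LYP-D3(BJ)/def2-TZVP.

On this step itself 8.1 kcal/mol with the median added gives 10.4 kcal/mol, 0.4 kcal/mol from the 10.0 kcal/mol at B3LYP-D3(BJ)/def2-TZVP: within that allowance; taken as it is, the barrier at B3LYP-D3(BJ)/def2-SVP misses that at B3LYP-D3(BJ)/def2-TZVP by 1.9 kcal/mol; this step is one of the 322 steps counted.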